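The bonds to make and break can be read straight off the drawing: `CCc1cccc([C:4]#[N+:7][S-:1])c1.[CH:6]#[CH:9]>>CCc1cccc(-[c:4]2[n:7][s:1][cH:9][cH:6]2)c1`. Two bonds have to be made, C4-C6 and S1-C9. Nothing has to break outright, but C4-N7 and C6-C9 are each drawn as triple bonds on the left and end as bonds of the new ring on the right.

The left-hand partner is a nitrile sulfide. Its three-atom chain runs from C4 through N7 to S1, with a formal plus on N7 and a formal minus on S1. C4 carries the benzene ring, and that ring has an ethyl group meta to C4. S1 is bonded to N7 alone. The right-hand partner is plain acetylene, with one hydrogen on each of C6 and C9 and no other substituent. So the work is to join the two alkyne carbons to the two ends of the chain: C4 takes C6, and S1 takes C9.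

The product carries a five-membered ring, an isothiazole. Walking round it from the carbon that bears the benzene ring gives C4, N7, S1, C9, C6 and back to C4. C4 ends with three neighbours: the benzene ring carbon, N7 and C6. S1 ends with two, N7 and C9. Each of C6 and C9 keeps its hydrogen. The link between nitrogen and sulfur stays in place from start to finish, and the product is drawn with no formal charges. The ethyl group and the benzene ring stay as they are.

How high is the barrier for this step?

Energies are electronic, at B3LYP-D3(BJ)/def2-SVP; the barrier is counted from the complex of the two partners; each number in a solvent rests on single points at the gas-phase geometries and is set against the gas phase; 0.5 kcal/mol or less counts as about the same. The calculation gives this step a barrier of 13.0 kcal/mol in the gas phase. Acetonitrile raises the barrier by 0.4 kcal/mol in the conductor-like model and leaves it unchanged to the tenth of a kcal/mol in SMD: both count as about the same as in the gas phase. Toluene raises the barrier by 0.2 kcal/mol in the conductor-like model and raises it by 0.2 kcal/mol in SMD: both count as about the same as in the gas phase. Between the two solvents in the conductor-like model the barrier differs by 0.2 kcal/mol, which counts as about the same. The charges are IAO charges. The labelled atoms are C4, N7 and S1 of the nitrile sulfide and C6 and C9 of the acetylene; C4-C6 and S1-C9 form at them, and C4-N7 and C6-C9 go from triple bonds as drawn to bonds of the ring. Signs aside, the labelled atoms bear about as much charge at the transition state as at the reactant end of the path. Of every 100 steps computed alike whose labelled atoms bear about as much charge, signs aside, at the transition state, acetonitrile in the conductor-like model lowers the barrier in 48, leaves it about the same in 35 and raises it in 17: this step is one of the 35 with about the same barrier; in SMD acetonitrile leaves this step's barrier about the same.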